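Notes to self, reading the drawing first: `C[O:3][C@@:5]1(CC2CCCC2)[N:1]=[N:4]1>>C[O:3][C:5]CC1CCCC1.[N:1]#[N:4]`. C5 is the reacting carbon, and outside its ring it carries two groups: a methoxy group, bonded through O3, and a methylene carbon that leads on to a cyclopentane ring of five carbons with no further substituent. Its other two bonds go to N1 and N4, the neighbouring nitrogens, and C5, N1 and N4 make up a three-membered ring. Neither nitrogen carries a substituent. As drawn, from left to right, this step is a loss of dinitrogen from a diazirine to a carbene. The left side is one molecule, `C[O:3][C:5]1(CC2CCCC2)[N:1]=[N:4]1`, holding every atom of the step. The right side is two molecules: the carbene `C[O:3][C:5]CC1CCCC1` and dinitrogen, `[N:1]#[N:4]`, built from N1 and N4. C5-N1 and C5-N4 break, and that opens the three-membered ring. N1-N4, a double bond in the ring, rises to a triple bond in the dinitrogen. No bond joins a pair of atoms that was unbonded on the left. In the carbene, C5 has two neighbours, O3 and the methylene carbon. Each nitrogen has one neighbour, its partner nitrogen. No atom on either side is drawn with a formal charge. A reaction energy is the difference between the separate, relaxed molecules of the two sides; one set of geometries, optimised at B3LYP-D3(BJ)/def2-SVP, serves both levels; the energies are electronic, in the gas phase. At B3LYP-D3(BJ)/def2-SVP this step's reaction energy is 4.6 kcal/mol; at ωB97M-V/def2-TZVP it is -1.5 kcal/mol: the reaction energy shifts by -6.1 kcal/mol; the two levels give the reaction energy opposite signs. Among the 107 steps counted for this class, the median shift is -6.2 kcal/mol, with eight of ten between -6.8 kcal/mol and -5.3 kcal/mol; among those counted, this step lies inside that span. For a further step in this class, take 6.2 kcal/mol off the value at B3LYP-D3(BJ)/def2-SVP, and the result estimates that step's reaction energy at ωB97M-V/def2-TZVP; 0.9 kcal/mol is the margin, that span's farthest reach from its median; such a margin covers the move from one level to the other and says nothing of the error left at the second. Worked on this step, 4.6 kcal/mol less 6.2 kcal/mol makes -1.6 kcal/mol, where ωB97M-V/def2-TZVP gives -1.5 kcal/mol; the difference, 0.1 kcal/mol, is inside the margin.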